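Notes for later, two reactions as drawn. The 3,5-difluorophenyl member: `CC(C)(C)[S@:2](=[O:7])[S:4][CH2:9]c1cc(F)cc(F)c1>>CC(C)(C)[S:2][OH:7].Fc1cc(F)cc([CH:9]=[S:4])c1`. The phenyl member: `CC(C)(C)[S@@:2](=[O:7])[S:4][CH2:9]c1ccccc1>>CC(C)(C)[S:2][OH:7].c1ccc([CH:9]=[S:4])cc1`. Taken from left to right as drawn, each of the two reactions is a syn elimination of a thiosulfinate over five centres, giving a thiocarbonyl compound and a sulfenic acid.

Both members have the same reacting chain: a tert-butyl group on S2, then S2, S4 and C9 in a row, with O7 on S2 and H9 on C9. Left-hand side of each: one molecule, the thiosulfinate, with S2 bonded to S4, S4 bonded to C9, and O7 drawn double to S2. Right-hand side of each: two molecules, the sulfenic acid with its tert-butyl group on S2 and the chain S2, O7, H9, and the thiocarbonyl compound holding C9 and S4.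

The right-hand side has one bond the left-hand side lacks, the new bond H9-O7. Gone on the right are H9-C9 and S4-S2. Also, C9-S4 rises to a double bond, and S2-O7 drops to a single bond.

The one group changed from member to member is the ring on C9: 3,5-difluorophenyl in one, phenyl in the other. On both sides it is bonded directly to C9, an atom whose bonds change. On the right, C9 carries it beside S4 and its remaining hydrogen. The two fluorines of the 3,5-difluorophenyl member stand further off, on the ring carbons meta to the ring carbon bonded to C9.

What is compared throughout is the reaction energy at B3LYP-D3(BJ)/def2-SVP in the gas phase; which member has the lower, that is the more negative, reaction energy is said only for differences above 1.0 kcal/mol; a reaction energy is, for both members, the difference between the separate, relaxed molecules of the two sides, left-hand side subtracted from right-hand side; neither kind of energy has structures of its own: structures and harmonic frequencies are those of B3LYP-D3(BJ)/def2-SVP; free energy is meant at 298.15 K, with each molecule as an ideal gas at 1 atm; both reactions split one molecule into two; the entropy gained with the new free motion enters only the free energy, with a minus sign. In electronic energy, 15.4 kcal/mol is computed as the reaction energy of the 3,5-difluorophenyl member, 13.6 kcal/mol as that of the phenyl member: the phenyl member is lower in reaction energy by 1.8 kcal/mol. In free energy the reaction energy of the 3,5-difluorophenyl member is 1.3 kcal/mol and that of the phenyl member -0.3 kcal/mol: a difference of 1.6 kcal/mol, and the phenyl member lies lower. Subtracting the 3,5-difluorophenyl member's reaction energy from the phenyl member's gives the energy of a formal exchange: the phenyl member's reaction forwards, the 3,5-difluorophenyl member's backwards. On going from electronic energy to free energy the reaction energy of the 3,5-difluorophenyl member shifts by -14.1 kcal/mol, the one of the phenyl member by -13.9 kcal/mol; the difference between the two changes by 0.2 kcal/mol, from -1.8 kcal/mol to -1.6 kcal/mol. The count for this class covers 82 pairs built from 64 reactions: the median shift of a reaction energy is 13.8 kcal/mol in size, the median change of a difference 0.3 kcal/mol; eight in ten differences change by 0.7 kcal/mol or less; a lower member is named in electronic energy in 65 pairs; in free energy that member stays lower in 63, gives way in none, and the call is too close in 2; the pairs counted for the class include this pair. In the case of one more pair from this class, take the difference as it stands in electronic energy and use that value in free energy: eight pairs out of ten stay within 0.7 kcal/mol; of the 65 ranked pairs the ranking survives in 63; a difference changes by 0.3 kcal/mol in the median, a reaction energy on its own shifts by 13.8 kcal/mol: at least twice as much; the 0.7 kcal/mol reflects how the differences scatter, not how accurate the harmonic treatment is. For this pair the rule is off by 0.2 kcal/mol, a miss within the 0.7 kcal/mol that covers eight pairs in ten; the phenyl member stays the lower member, in electronic energy and in free energy.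

How often such an estimate holds was counted on some computed cases of the class; for further cases it may hold less often.

A basis as small as def2-SVP describes oxidised sulfur poorly. With the geometries unchanged, a better level, ωB97M-V/def2-TZVP, gives electronic reaction energies of +19.6 kcal/mol for the 3,5-difluorophenyl member and +18.1 kcal/mol for the phenyl member. In free energy that makes +4.2 kcal/mol for the phenyl member, which is uphill, not downhill.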